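Look at the two ends of the chain in `C[C:3]#[N+:8][N-:9]/[CH:4]=[N:2]/C(F)(F)F>>C[c:3]1[n:8][n:9][cH:4][n:2]1C(F)(F)F`: you find a methyl group on C3 and a trifluoromethyl group on N2. As drawn, from left to right, this step is a ring closure of an N-imidoyl nitrile imine to a 4H-1,2,4-triazole. What do you meet as you walk along the reactant? It is an open chain. C3 is triple-bonded to N8, which carries a formal positive charge; the neighbouring N9 carries a formal negative charge and is joined by a single bond to C4. C4 bears one hydrogen and is double-bonded to N2. Which bond has to form? C3-N2 forms, and you can see that it joins the carbon at one end of this chain to the nitrogen at the other. What else changes in the drawing? C4-N2 drops to a single bond, N9-C4 rises to a double bond, and C3-N8, triple in the reactant, is drawn double in the product. And what is new in `C[c:3]1[n:8][n:9][cH:4][n:2]1C(F)(F)F`? You now have a five-membered ring free of formal charges, in which N2 is bonded to C3, to C4 and to its trifluoromethyl group. The geometries come from B3LYP-D3(BJ)/def2-SVP; the barriers, electronic energies in the gas phase, count from the reactant at its lowest located minimum. At B3LYP-D3(BJ)/def2-SVP this step's barrier is 6.9 kcal/mol, at ωB97M-V/def2-TZVP 5.0 kcal/mol: a move by -1.9 kcal/mol. Of its class 65 steps are computed alike: for them that move has a median of -1.1 kcal/mol, and eight of ten lie between -1.8 kcal/mol and -0.8 kcal/mol: this step lies under the lower end of that span. The ωB97M-V/def2-TZVP barrier of a next step computed alike is estimated from its B3LYP-D3(BJ)/def2-SVP barrier by adding the class's median, and 0.7 kcal/mol is the allowance: among the steps counted the allowance covered eight of ten or more. The bare distance between this step's two barriers is 1.9 kcal/mol; adding the median gives 5.8 kcal/mol and leaves 0.8 kcal/mol: outside the allowance. The 65 steps counted include this step.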